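`Cl[C:4]#[N+:2][O-:1].C[C:8](C(F)(F)F)=[O:6]`

Which bonds appear and which are lost when this chlorinated nitrile oxide meets this ketone?

Begin with the groups at the reacting atoms. A chlorine atom sits on C4, and C8 carries a methyl group and a trifluoromethyl group, as the full drawing of the step shows: `Cl[C:4]#[N+:2][O-:1].C[C:8](C(F)(F)F)=[O:6]>>C[C@@:8]1(C(F)(F)F)[O:1][N:2]=[C:4](Cl)[O:6]1`. As drawn, from left to right, this step is a 1,3-dipolar cycloaddition of a nitrile oxide to a carbonyl group.

On the left stands `[O-:1][N+:2]#[C:4]Cl`, an unbranched chain of chlorine, C4, N2 and O1, with C4 triple-bonded to N2, a formal positive charge on N2 and a formal negative charge on O1. Beside it stands `C[C:8](=[O:6])C(F)(F)F`, in which C8 is double-bonded to O6. On the right stands a single molecule, `C[C@@:8]1(C(F)(F)F)[O:1][N:2]=[C:4](Cl)[O:6]1`, a ring of five atoms that runs from C8 through O1, N2, C4 and O6 back to C8. Two bonds are new there: C4-O6 joins the nitrile oxide carbon to the carbonyl oxygen, and O1-C8 joins the nitrile oxide oxygen to the carbonyl carbon. The triple bond C4-N2 is drawn as a double bond in the product, and O6-C8 drops to a single bond. The formal charges on N2 and O1 are gone. C8 now bears four different partners, the methyl group, the trifluoromethyl group, O1 and O6, and is drawn with one configuration.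

Electronic energies in the gas phase are used throughout; both levels are run on one set of geometries, from B3LYP-D3(BJ)/def2-SVP; by reaction energy is meant the difference between the separate, relaxed molecules of the two sides. The reaction energy of this step is -47.4 kcal/mol at M06-2X/def2-TZVP, -50.0 kcal/mol at ωB97M-V/def2-TZVP; the shift is -2.6 kcal/mol. In this class, with 73 steps counted, the median shift is -2.1 kcal/mol and eight of ten fall between -2.7 kcal/mol and -1.2 kcal/mol; among those counted, this step lies inside that span. On a further step of the class, its reaction energy at M06-2X/def2-TZVP less 2.1 kcal/mol stands for the one at ωB97M-V/def2-TZVP, usually to within 0.9 kcal/mol (how far that span reaches from its median); the margin tells how well the one level can stand in for the other in this class, not how accurate either is. Worked on this step, -47.4 kcal/mol less 2.1 kcal/mol makes -49.5 kcal/mol; the calculation at ωB97M-V/def2-TZVP has -50.0 kcal/mol, 0.5 kcal/mol away, inside the margin.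

How often such an estimate holds was counted on some computed cases of the class; for further cases it may hold less often.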